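Bonds to break, bonds to make: which are they in `O=[S:1]1(=O)[CH2:6][CH:3]=[CH:8][C:2](c2cccc(C(F)(F)F)c2)=[CH:9][CH2:7]1>>O=[S:1]=O.FC(F)(F)c1cccc(/[C:2](=[CH:8]/[CH:3]=[CH2:6])[CH:9]=[CH2:7])c1`?

The step drawn here, read from left to right, is a cheletropic loss of sulfur dioxide from a 2,7-dihydrothiepine 1,1-dioxide to a hexa-1,3,5-triene whose middle double bond is cis along the chain.

What is the molecule on the left? It is a seven-membered ring of six carbons and one sulfur. Starting from S1, the ring runs through C6, C3, C8, C2, C9 and C7 and closes back onto S1. C3-C8 and C2-C9 are the double bonds of the ring. S1 bears two oxygens, each drawn with a double bond, and its two ring neighbours are C6 and C7, both methylene carbons with two hydrogens each.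

What stands on the right? There are two molecules. One is sulfur dioxide, `O=[S:1]=O`, made up of S1 and its two oxygens. The other is the open-chain triene `[CH2:6]=[CH:3]/[CH:8]=[C:2](\[CH:9]=[CH2:7])c1cccc(C(F)(F)F)c1`, with six carbons in its chain and methylene ends at C6 and C7.

Which bonds are gone, and which are new? C6-S1 and C7-S1 break, and S1 has no carbon neighbour on the product side. No bond forms between atoms that stood apart in the reactant. The new feature lies in the bond types of the carbon chain: C6-C3, C8-C2 and C9-C7 each rise to a double bond, while C3-C8 and C2-C9 each drop to a single bond.

What sits on these carbons? C3, C8 and C9 carry one hydrogen each. C2 has no hydrogen and bears a phenyl ring, with a trifluoromethyl group meta to the ring's link to C2.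

All energies are electronic energies in the gas phase; both levels are run on one set of geometries, from B3LYP-D3(BJ)/def2-SVP; reaction energies are differences between the separate, relaxed molecules of the two sides. The reaction energy of this step is 4.5 kcal/mol at B3LYP/def2-SVP, 13.3 kcal/mol at B3LYP-D3(BJ)/def2-SVP: a shift of +8.8 kcal/mol. Over 137 counted steps of this class, shifts run from +8.4 kcal/mol to +9.9 kcal/mol in eight cases of ten, with a median of +8.9 kcal/mol; among those counted, this step lies inside that span. Given a further step of the class, the estimate of the reaction energy at B3LYP-D3(BJ)/def2-SVP is the value at B3LYP/def2-SVP plus 8.9 kcal/mol, allowing 1.0 kcal/mol, that span's farthest reach from its median; it is the shift's spread that the margin measures: how near either level comes to the true value is another matter. On this step: 4.5 kcal/mol plus 8.9 kcal/mol gives 13.4 kcal/mol; the value computed at B3LYP-D3(BJ)/def2-SVP is 13.3 kcal/mol, a gap of 0.1 kcal/mol, inside the margin. On the same geometries the more reliable ωB97M-V/def2-TZVP gives this step a reaction energy of +21.2 kcal/mol.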